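`COC(=O)OC(C)(C)[C:8]#[CH:4].C1CO[BH:1]O1>>COC(=O)OC(C)(C)/[CH:8]=[CH:4]/[B:1]1OCCO1`

`CC(C)(C(F)(F)F)[C:8]#[CH:4].C1CO[BH:1]O1>>CC(C)(C(F)(F)F)/[CH:8]=[CH:4]/[B:1]1OCCO1`

Taken from left to right as drawn, each of the two reactions is a hydroboration of an alkyne by a free monomeric borane, boron and hydrogen adding to one side over four centres.

The methoxycarbonyloxy member and the trifluoromethyl member share the same borane on the left-hand side: a five-membered ring of one boron, two oxygens and two carbons, with one hydrogen on the boron. Beside it in each case stands an alkyne with a terminal triple bond, C4 at the open end carrying one hydrogen and C8 joined to a carbon with two methyl groups. The right-hand side of each reaction is one molecule. It has two bonds that the left-hand side lacks: C4-B1 and C8-H1 are new bonds. B1-H1 is lost. C4-C8, drawn triple on the left-hand side, is drawn double on the right-hand side. The one group that differs stands on the carbon with the two methyl groups. In the methoxycarbonyloxy member that carbon holds a methoxycarbonyloxy group through an oxygen; in the trifluoromethyl member it holds a trifluoromethyl group through a carbon. On both sides of each reaction the group stands one carbon away from C8 and two carbons away from C4. It is on none of the atoms whose bonds change, but on a neighbour of C8.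

Either member's reaction energy is a difference between the separate, relaxed molecules of the two sides: right-hand side less left-hand side; the four reaction energies are computed at B3LYP-D3(BJ)/def2-SVP for the gas phase; lower means more negative or less positive, and a lower member is named only where the two differ by more than 1.0 kcal/mol; structures are not part of the comparison: reactants and products are those of B3LYP-D3(BJ)/def2-SVP, and so are the harmonic frequencies; in the free energies the temperature is 298.15 K and each molecule is an ideal gas at 1 atm; a product that is one molecule has less free motion than the two reactants had, and only the free energy counts that loss of entropy.

Taken in electronic energy, the reaction energy is -55.4 kcal/mol in the methoxycarbonyloxy member's case and -54.5 kcal/mol in the trifluoromethyl member's, 0.9 kcal/mol from each other: no lower member is named.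

The methoxycarbonyloxy member's reaction energy in free energy amounts to -40.4 kcal/mol, the trifluoromethyl member's to -39.2 kcal/mol, so that the methoxycarbonyloxy member lies 1.2 kcal/mol lower.

Run the trifluoromethyl member's reaction forwards and the methoxycarbonyloxy member's backwards, on paper: the energy of that exchange is the trifluoromethyl member's reaction energy less the methoxycarbonyloxy member's.

The methoxycarbonyloxy member's reaction energy shifts by +15.0 kcal/mol between electronic energy and free energy; the trifluoromethyl member's shifts by +15.3 kcal/mol; that takes the difference from +0.9 kcal/mol to +1.2 kcal/mol: a change of 0.3 kcal/mol.

For 90 counted pairs from 68 reactions of the class, by size, reaction energies shift by 15.7 kcal/mol in the median and differences change by 0.4 kcal/mol; eight in ten differences change by no more than 0.8 kcal/mol; 57 pairs can be ranked in electronic energy, and in free energy the ranking is unchanged in 54, reversed in none and lost, as too close, in 3; this pair was itself counted for the class.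

Looking ahead to the next pair of this class, the difference in electronic energy serves as the estimate in free energy, to within 0.8 kcal/mol eight times out of ten; of the 57 ranked pairs the ranking survives in 54; one reaction energy alone shifts by 15.7 kcal/mol in the median, at least double the 0.4 kcal/mol of a difference; the accuracy of the harmonic treatment is not what these counts test.

The rule, applied to this pair, misses by 0.3 kcal/mol, within the 0.8 kcal/mol allowed; the call is too close in electronic energy; in free energy the lower reaction energy belongs to the methoxycarbonyloxy member.

How often such an estimate holds was counted on some computed cases of the class; for further cases it may hold less often.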